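`[CH2:6]=[CH2:2].C[C-:1]=[N+:3]=[O:5]`

I start with the ring in which the bonds change. At the saddle point the reacting atoms form a ring of five: C1, N3, O5, C2 and C6. I read the two molecules as drawn. One is `[CH2:6]=[CH2:2]`, two methylene ends joined by a double bond. The other is `C[C-:1]=[N+:3]=[O:5]`, a chain of carbon, nitrogen and oxygen with a methyl group on C1. C1 carries the formal negative charge, N3 the positive one.

Now the bonds. C6-C1 forms. C2-O5 forms. That joins both ends of the chain to both ends of the alkene, so a ring closes. C2-C6 drops to a single bond. O5-N3 drops to a single bond. The product is `C[C:1]1=[N:3][O:5][CH2:2][CH2:6]1`. I count its ring as drawn: five atoms, with the methyl group still on C1.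

The step is clear to me. What is open is the height of the climb. How high is the barrier at the level that found the geometries? How does the number move when other levels are set on those same structures? I need a convention for the energies: the level is B3LYP-D3(BJ)/def2-SVP in the gas phase and the energies are given in electronic energy, unless something else is named; a barrier is counted from the separated molecules.

I take the geometry's own level as my reference point, and the computed result is a barrier of 9.6 kcal/mol in electronic energy above the separated molecules at B3LYP-D3(BJ)/def2-SVP in the gas phase.

Next I keep the basis set and take the neighbouring level. On the same optimised structures I get a barrier of 14.1 kcal/mol in electronic energy above the separated molecules at B3LYP/def2-SVP//B3LYP-D3(BJ)/def2-SVP in the gas phase. As for the shift, in electronic energy in the gas phase, the change from B3LYP-D3(BJ)/def2-SVP to B3LYP/def2-SVP//B3LYP-D3(BJ)/def2-SVP raises the barrier, counted from the separated molecules, by 4.6 kcal/mol.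

Then I go on to the next level by name. Here the single points yield a barrier of 16.0 kcal/mol in electronic energy above the separated molecules at M06-2X/def2-TZVP//B3LYP-D3(BJ)/def2-SVP in the gas phase. Against my reference point, in electronic energy in the gas phase, the change from B3LYP-D3(BJ)/def2-SVP to M06-2X/def2-TZVP//B3LYP-D3(BJ)/def2-SVP raises the barrier, counted from the separated molecules, by 6.5 kcal/mol.

One level is left. It returns a barrier of 13.7 kcal/mol in electronic energy above the separated molecules at ωB97M-V/def2-TZVP//B3LYP-D3(BJ)/def2-SVP in the gas phase. For this step, in electronic energy in the gas phase, the change from B3LYP-D3(BJ)/def2-SVP to ωB97M-V/def2-TZVP//B3LYP-D3(BJ)/def2-SVP raises the barrier, counted from the separated molecules, by 4.1 kcal/mol.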